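As drawn, `C[C@@H:5]1[CH:1]=[C:3](c2ccc([N+](=O)[O-])cc2)[CH2:8][O:7][C:2]1=O>>C/[CH:5]=[CH:1]/[C:3](c1ccc([N+](=O)[O-])cc1)=[CH2:8].O=[C:2]=[O:7]` places a methyl group and one hydrogen on C5, a para-nitrophenyl group on C3, and two hydrogens on C8. The step drawn here, read from left to right, is a retro-hetero-Diels-Alder loss of carbon dioxide from a 3,6-dihydro-2-pyranone to a diene. The reactant is a six-membered cyclic ester whose ring runs from C5 through C1, C3, C8, O7 and C2 back to C5. C2 is the carbonyl carbon: it bears an exocyclic oxygen and is joined to the ring oxygen O7 and to the stereocentre C5. O7 links C2 to the methylene carbon C8. The one carbon-carbon double bond of the ring is C1-C3; C1 carries a single hydrogen, and C3 holds the aryl group, whose nitro group stands para to the ring attachment. Two ring bonds break: the carbon-carbon bond C5-C2 and the carbon-oxygen bond C8-O7. The other four ring bonds change order. C5-C1 rises to a double bond, C3-C8 rises to a double bond, O7-C2 rises to a double bond, and C1-C3 drops to a single bond. The six-membered ring is lost, and two molecules result. In carbon dioxide, C2 holds O7 and the former carbonyl oxygen by double bonds. In the open-chain diene, C5 is an alkene carbon bearing the methyl group and one hydrogen, with the methyl group and C3 drawn trans across C5-C1; C8 is a terminal methylene carbon, and the aryl group on C3 stands at the junction of the two double bonds. Barriers from the reactant at its lowest located minimum, in electronic energy, in the gas phase, on geometries optimised at B3LYP-D3(BJ)/def2-SVP. The barrier of this step: 46.4 kcal/mol at M06-2X/def2-TZVP; 45.1 kcal/mol at ωB97M-V/def2-TZVP; the move, -1.3 kcal/mol. Of its class 476 steps are computed alike: for them that move has a median of -1.4 kcal/mol, and eight of ten lie between -1.8 kcal/mol and -0.9 kcal/mol: this step lies inside that span. The barrier at M06-2X/def2-TZVP with the class's median added came within 0.5 kcal/mol of the barrier at ωB97M-V/def2-TZVP in eight of ten or more of these steps: allow for as much on a next step of the class. For this step too the sum came within the allowance: 45.0 kcal/mol, 0.1 kcal/mol from its barrier at ωB97M-V/def2-TZVP.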